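The methyl member is drawn as `O=C(c1ccc([C:1]#[N+:6][S-:8])cc1)C(F)(F)F.C[CH:5]=[CH2:7]>>C[C@H:5]1[C:1](c2ccc(C(=O)C(F)(F)F)cc2)=[N:6][S:8][CH2:7]1`, and the methoxy member as `O=C(c1ccc([C:1]#[N+:6][S-:8])cc1)C(F)(F)F.CO[CH:5]=[CH2:7]>>CO[C@H:5]1[C:1](c2ccc(C(=O)C(F)(F)F)cc2)=[N:6][S:8][CH2:7]1`. Each of the two reactions drawn here, read from left to right, is a 1,3-dipolar cycloaddition of a nitrile sulfide to an alkene.

Both members start from the same nitrile sulfide. Its three-atom unit runs from C1 through N6 to S8, with a triple bond between C1 and N6, a formal positive charge on N6 and a formal negative charge on S8. C1 is attached to a benzene ring, and the ring carries a trifluoroacetyl group at the position opposite C1. Each partner is an alkene in which a terminal methylene carbon, C7, is double-bonded to C5, and C5 carries one hydrogen and the group that varies. In both members the same two bonds form: C1-C5 joins the carbon end of the nitrile sulfide to C5, and S8-C7 joins its sulfur end to C7. No bond breaks as drawn. C5-C7 drops to a single bond, and C1-N6, a triple bond in the reactant, is a double bond in the product. The one group that is changed sits directly on C5, a reacting atom: the alkene of the methyl member, propene, has a methyl group there, and the alkene of the methoxy member, methyl vinyl ether, has a methoxy group bound through its oxygen. Each product is a five-membered ring of C5, C1, N6, S8 and C7. C1 keeps the benzene ring with its trifluoroacetyl group, C7 is a ring methylene, and C5 is a stereocentre bearing hydrogen and the methyl group in the product of the methyl member, or the methoxy group in the product of the methoxy member.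

The energies in both media rest on the geometries optimised in the gas phase; all barriers here are electronic energies from one level, B3LYP-D3(BJ)/def2-SVP; at 1.0 kcal/mol or less a gap counts as too close to call; for either member a barrier is the height above the separated molecules. For the methyl member the barrier in the gas phase is 5.7 kcal/mol, for the methoxy member it is 7.2 kcal/mol; the gap is 1.5 kcal/mol, and the lower barrier is the methyl member's. In a conductor-like polarizable continuum model of toluene the barrier is 6.7 kcal/mol for the methyl member and 8.8 kcal/mol for the methoxy member; between the two lies a gap of 2.1 kcal/mol, the methyl member being the lower. From the gas phase to the conductor-like model of toluene the methyl member's barrier moves by +1.0 kcal/mol and the methoxy member's by +1.6 kcal/mol; the methoxy member's barrier less the methyl member's makes a gap of +1.5 kcal/mol before the change and of +2.1 kcal/mol after, a move of 0.6 kcal/mol. Among 522 counted pairs that 364 reactions of the class form, 1.5 kcal/mol is the median size of a barrier's move and 0.3 kcal/mol that of a gap's; eight of ten gaps move by 0.6 kcal/mol or less; where the gap is called in the gas phase, in 284 pairs, the order holds in the conductor-like model of toluene in 258, turns in none and is too close to call in 26; this pair is among those counted. With a further pair of the class in view, the gap in the gas phase carries over to the conductor-like model of toluene as it is, within 0.6 kcal/mol in eight cases of ten; the barriers themselves move at least twice as far: 1.5 kcal/mol in the median against 0.3 kcal/mol; these numbers are on the change of medium alone, not on how true the continuum model is. For this pair the gap's move is 0.6 kcal/mol: within the 0.6 kcal/mol that covers eight cases of ten; the methyl member has the lower barrier in the gas phase and in the conductor-like model of toluene alike: the order holds.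

How often such an estimate holds was counted on some computed cases of the class; for further cases it may hold less often.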